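In `c1ccc([C:7]#[N+:2][CH2-:1])cc1.COC(=O)[C:3]#[N:8]>>COC(=O)[C:3]1=[N:8][CH2:1][N:2]=[C:7]1c1ccccc1`, a phenyl ring sits on C7 of one reactant, and a methyl ester group sits on C3 of the other, bound through its carbonyl carbon. As drawn, from left to right, this step is a 1,3-dipolar cycloaddition of a nitrile ylide to a nitrile. The ylide `c1ccc([C:7]#[N+:2][CH2-:1])cc1` is a chain of three heavy atoms: C7 at one end, N2 in the middle and C1 at the other end. N2 carries a formal positive charge, and C1 is a methylene end with a formal negative charge. The triple bond of the chain joins N2 to the carbon that bears the phenyl ring. In the nitrile `COC(=O)[C:3]#[N:8]`, C3-N8 is a triple bond, and N8 is a terminal nitrogen with no substituent. The product `COC(=O)[C:3]1=[N:8][CH2:1][N:2]=[C:7]1c1ccccc1` is a single molecule with no formal charges. It contains a five-membered ring of three carbon atoms and two nitrogen atoms. Two bonds form: C7-C3 joins the carbon that bears the phenyl ring to the carbon that bears the ester group, and C1-N8 joins the methylene end to the terminal nitrogen. No atom leaves either partner, and no connection between two atoms breaks. C3-N8 is drawn as a double bond on the product side, and N2 has a double bond to the carbon that bears the phenyl ring. The phenyl ring and the ester group stand on neighbouring ring carbons, and the methylene carbon lies between the two ring nitrogens. All energies are electronic energies in the gas phase; the geometries come from B3LYP-D3(BJ)/def2-SVP and stay the same at both levels; reaction energies are differences between the separate, relaxed molecules of the two sides. The reaction energy of this step is -65.5 kcal/mol at M06-2X/def2-TZVP, -69.3 kcal/mol at ωB97M-V/def2-TZVP: a shift of -3.8 kcal/mol. Within the class, over 39 counted steps, the shift has its median at -3.8 kcal/mol; -4.1 kcal/mol to -3.3 kcal/mol holds eight of ten; this step, one of those counted, lies inside that span. With a further step of this class in hand, the estimate of the reaction energy at ωB97M-V/def2-TZVP is the value at M06-2X/def2-TZVP less 3.8 kcal/mol, give or take 0.5 kcal/mol (how far the span above reaches from its median); that margin is on the change of level alone. Worked on this step, -65.5 kcal/mol less 3.8 kcal/mol makes -69.3 kcal/mol: the value at ωB97M-V/def2-TZVP, to the tenth.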